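The forecaster could see two drawn reactants, two drawn products and the list of bonds that change; it could see no energy, no length and no bond order. The reactants are the imine `[H]/N=[C:4](/C)[CH2:1]CC` and the alcohol `C[OH:7]`. In the imine, C4 carries the doubly bonded nitrogen, a methyl group and the methylene carbon C1, which opens a propyl chain. In the alcohol, O7 carries a methyl group and H7. The products are `[H]/N=[C:4](/C)[O:7]C` and `CC[CH3:1]`. Setting the drawings side by side, C1-C4 breaks and H7-O7 breaks, while C4-O7 forms and C1-H7 forms. The four reacting atoms C1, C4, O7 and H7 make up a ring of four atoms at the transition state.

From these drawings the forecaster reasoned toward a barrier. It reasoned that an unactivated carbon-carbon single bond would be very costly to break in a four-membered arrangement. The forecaster judged C1 a poor leaving group that would have to take on carbanion-like character before accepting the proton. It reasoned also that no catalyst and no second alcohol molecule would be at hand to relay the proton. Some relief was expected from the unsaturation at C4. The forecaster pictured O7 attacking the empty pi-type orbital at C4 while the nitrogen could take up some charge. In the forecaster's view the barrier should therefore stay under that of an exchange at a saturated carbon, but it would remain very high.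

On the geometry, the forecaster expected C1-C4 to be heavily stretched, since it thought that the propyl group would have to detach largely before it could accept the proton. The hydrogen was pictured as lying between O7 and C1. The forecaster argued that oxygen would grip the proton more tightly than the developing carbanion, so that H7-O7 should be stretched only moderately. The forecaster assumed a small driving force, which it thought would push the transition state toward neither side. With the carbon-carbon bond expected to be substantially broken and the hydrogen to be in mid-transfer, the forecaster concluded that the transition state would be central.

The energies are electronic energies at B3LYP-D3/TZVP in the gas phase, each side as the set optimised it, each molecule on its own: the energies and the saddle point come from the RGD1 data set, which assigned the saddle point to this reaction with a trained classifier and reports no path followed from it at a DFT level. Ours are the bond orders (Wiberg, IAO basis) and the IAO charges, at B3LYP-D3(BJ)/def2-SVP on the set's geometries.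

The geometry of the four-atom ring comes before the energies. For the carbon-carbon bond, the optimised saddle point has C1-C4 at 2.16 Å at the transition state. The forecast of 2.10 Å for C1-C4 came out 0.06 Å too short, which counts as a hit. The bond from oxygen to hydrogen is the next to ask about, and the same structure shows H7-O7 at 1.30 Å. On this second length, the forecast of 1.20 Å for H7-O7 came out 0.10 Å too short, which counts as a hit. The two forming contacts complete the ring, with C1-H7 at 1.35 Å and C4-O7 at 2.02 Å.

Bond orders describe the same picture in another currency. For the two breaking bonds, the bond order of H7-O7 at the transition state, 0.33, and that of C1-C4, 0.31, are about the same. For the two forming bonds, the bond order of C4-O7 at the transition state, 0.32, is smaller than that of C1-H7, 0.42. By the bond orders of H7-O7 and C1-H7, the guess that oxygen would grip the proton more tightly than the developing carbanion does not hold. Each bond order can be set against that bond's change between the reactants and the products. Among the breaking bonds, C1-C4 stands at 69% of its change in bond order at the transition state, and H7-O7 stands at 62% of its change in bond order. Among the forming bonds, C1-H7 stands at 44% of its change in bond order, and C4-O7 stands at 30% of its change in bond order. Around C4, at the transition state, C4-O7 is less advanced than C1-C4. Around O7, at the transition state, C4-O7 is less advanced than H7-O7. Over the whole ring, the four forming and breaking bonds have made 51% of their change in bond order on average at the transition state. As to where the saddle point stands between the two sides: the blind forecast that the transition state would be central holds: the transition state is central.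

The energies remain. Between the two sides the calculation finds a reaction energy of -7.5 kcal/mol. The back reaction, in which propane and the imidate exchange the same four bonds, meets a reverse barrier of 81.9 kcal/mol above the separate products. In the forward direction the saddle point stands at a barrier of 74.5 kcal/mol above the separate reactants. The blind forecast of 80.0 kcal/mol for the barrier came out 5.5 kcal/mol too high.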